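Student: Which bonds have to be made and broken in `C/[N:6]=[N+:7](\C)[N-:8]C(=O)C(F)(F)F.CC(=O)O[CH:3]=[CH2:4]>>CC(=O)O[C@@H:3]1[N:6](C)[N:7](C)[N:8](C(=O)C(F)(F)F)[CH2:4]1`, and what margin do I keep on the barrier of a further step of the same class?

Tutor: Two bonds have to be made, N6-C3 and N8-C4. What is broken is the second link of two double bonds: N6-N7 drops to a single bond, and C3-C4 drops to a single bond.

As drawn, from left to right, this step is a 1,3-dipolar cycloaddition of an azimine to an alkene.

The azimine is a chain of three nitrogens, N6, N7 and N8. N6 carries a methyl group and is joined by a double bond to N7. N7 carries the second methyl group and the formal positive charge. N8 carries the formal negative charge and a trifluoroacetyl group, bonded through its carbonyl carbon. The alkene is vinyl acetate. C3 carries one hydrogen and the oxygen of the acetoxy group, and C4 is the methylene end, with two hydrogens. In the product, N6 sits on the carbon that bears the acetoxy oxygen, and N8 sits on the methylene carbon. That product is a five-membered ring of three nitrogens and two carbons, in the order N6, N7, N8, C4, C3, with C3 drawn as a stereocentre. The formal charges on N7 and N8 are gone in it, and each of its three nitrogens holds three single bonds.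

As its zero a barrier has the separated molecules; every barrier here is an electronic energy at B3LYP-D3(BJ)/def2-SVP; every structure stays as optimised in the gas phase; a solvent model changes the energy alone.

In a conductor-like polarizable continuum model of acetonitrile this step's barrier is 13.0 kcal/mol; in the SMD (solvation model based on density) continuum model of acetonitrile it is 12.0 kcal/mol: a change of -1.0 kcal/mol.

With 224 steps of this class counted, the barrier shifts by a median of -0.7 kcal/mol, in eight of ten steps by -1.2 kcal/mol to -0.3 kcal/mol; this step, itself counted, lies within that span.

For a further step that belongs to this class, the estimate of the barrier in the SMD model of acetonitrile is the value in the conductor-like model of acetonitrile less 0.7 kcal/mol; the margin that goes with the estimate is 0.5 kcal/mol, the span's greatest distance from the median; that margin is on the change of model alone; more than half of the median shift is margin here (0.5 kcal/mol of 0.7 kcal/mol): the direction carries to a further step, the size much less so.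

Carried out on this step, the rule gives 13.0 kcal/mol less 0.7 kcal/mol, that is 12.3 kcal/mol; computed in the SMD model of acetonitrile, the barrier is 12.0 kcal/mol; the two lie 0.3 kcal/mol apart, inside the margin; the barrier in the conductor-like model of acetonitrile, left as it is, lies 1.0 kcal/mol from the value computed in the SMD model of acetonitrile. This step's numbers are for its endo transition state. On the same geometries the more reliable ωB97M-V/def2-TZVP puts this step's gas-phase barrier 11.0 kcal/mol higher than B3LYP-D3(BJ)/def2-SVP does.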